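Start with the groups at the reacting atoms, as you read them off this reaction: `C/[N:5]=[CH:8]/[C:3]([N+](=O)[O-])=[C:1](/C)[CH3:4]>>C[NH:5]/[CH:8]=[C:3](/[N+](=O)[O-])[C:1](C)=[CH2:4]`. The step drawn here, read from left to right, is a [1,5] sigmatropic shift of hydrogen from a methyl group, cis to the imine carbon and facing the lone pair of nitrogen, to the nitrogen of a 1-azadiene, giving a dienamine.

What do you have on the left? The reactant is `C/N=C/C(=C(C)C)[N+](=O)[O-]`, the azadiene, a neutral open-chain molecule whose chain of double and single bonds runs from N5 through C8 and C3 to C1. Its double bonds along that chain are C8-N5 and C1-C3. What sits on the chain? N5 carries a methyl group, and C3 carries the nitro group. C4 is the carbon of the methyl group that holds H4, and another methyl group sits on C1.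

And on the right? The product is `[CH2:4]=[C:1](C)/[C:3](=[CH:8]\[NH:5]C)[N+](=O)[O-]`, the dienamine, again one neutral molecule, built from the same atoms. Which bonds are new, and which are gone? H4-N5 forms and H4-C4 breaks, so the former H4 stands on N5 and C4 is a methylene end. How many atoms lie along the shift? Count them: C4, C1, C3, C8, N5 makes five, with C4 and N5 at the two ends. What of the bonds in between? As drawn, C4-C1 rises to a double bond, and so does C3-C8. C1-C3 drops to a single bond, and so does C8-N5.

The class is one in which one molecule becomes another; both reaction energies are taken between the reactant and the product, each at its lowest located minimum, the reactant side's energy being taken off the product side's; everything here is at B3LYP-D3(BJ)/def2-SVP in the gas phase, the geometries and harmonic frequencies too. For this step the calculation gives a reaction energy of -4.5 kcal/mol in electronic energy and of -3.6 kcal/mol with zero-point energy: its correction is +0.9 kcal/mol. Every vibration keeps some energy even at absolute zero, its zero-point energy; as many molecules leave as entered, and what changes is how stiff the vibrations are. Across all classes, over 14,077 computed steps in which one molecule becomes another (none larger than 26 non-hydrogen atoms), the median correction is 0.0 kcal/mol, four in five from -0.9 kcal/mol to +1.8 kcal/mol; for a step whose class is not counted, that gives: the electronic reaction energy as it stands, margin 1.8 kcal/mol. In this one class 71 steps are counted: median correction +0.9 kcal/mol, four fifths of them between +0.8 kcal/mol and +1.2 kcal/mol; this step lies inside that range. With the class known, add 0.9 kcal/mol to a further step's electronic reaction energy to get the one with zero-point energy, with a margin of 0.3 kcal/mol, that range's farthest reach from its median; the margins told here describe the correction's spread, not the reaction energy's accuracy. Worked on this step, the rule by the count of molecules keeps -4.5 kcal/mol; computed: -3.6 kcal/mol; 0.9 kcal/mol apart, inside the count's margin of 1.8 kcal/mol. With the class's median, -4.5 kcal/mol plus 0.9 kcal/mol, the estimate for this step, -3.6 kcal/mol, meets the computed value to the tenth; on this step the class's rule is the closer of the two.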